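`Cl[C:4]([CH:7]=[C:2]=[O:10])=[O:9].C[Si](C)(C)[C:8]#[CH:3]>>C[Si](C)(C)[c:8]1[c:2](=[O:10])[cH:7][c:4](Cl)[o:9][cH:3]1`

`Cl[C:4]([CH:7]=[C:2]=[O:10])=[O:9].Fc1ccc([C:8]#[CH:3])cc1>>Fc1ccc(-[c:8]2[c:2](=[O:10])[cH:7][c:4](Cl)[o:9][cH:3]2)cc1`

One class holds both reactions shown: taken from left to right as drawn, either one is a [4+2] cycloaddition of an alpha-oxoketene with an alkyne to a 4H-pyran-4-one.

Both reactions start from the same alpha-oxoketene, `Cl[C:4]([CH:7]=[C:2]=[O:10])=[O:9]`: C4 carries the chlorine and the carbonyl oxygen O9 and is joined through C7 to the ketene carbon C2, which carries O10. Its partner on the left-hand side is an alkyne with a triple bond between C8 and C3, and C3 carries a hydrogen. In the trimethylsilyl member that alkyne is `C[Si](C)(C)[C:8]#[CH:3]`, in the 4-fluorophenyl member `Fc1ccc([C:8]#[CH:3])cc1`. The right-hand side of each reaction is a single molecule: `C[Si](C)(C)[c:8]1[c:2](=[O:10])[cH:7][c:4](Cl)[o:9][cH:3]1` for the trimethylsilyl member and `Fc1ccc(-[c:8]2[c:2](=[O:10])[cH:7][c:4](Cl)[o:9][cH:3]2)cc1` for the 4-fluorophenyl member. It holds a six-membered ring with one oxygen in it. The ring atoms, in sequence, are C8, C2, C7, C4, O9 and C3. Both reactions make the same new bonds: O9-C3 forms, and C2-C8 forms. No atom is lost from either side. O9-C4 drops to a single bond, and C7-C2 drops to a single bond. C3-C8, a triple bond on the left-hand side, is a double bond on the right-hand side, and C4-C7 rises to a double bond. The one group that changes is the group on C8: trimethylsilyl in the trimethylsilyl member, 4-fluorophenyl in the 4-fluorophenyl member. It sits on that same atom on both sides, directly on an atom whose bonds change. On the right-hand side C8 is a ring carbon, bonded to C2 and C3.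

The same structures, those optimised at B3LYP-D3(BJ)/def2-SVP, are used at both levels; lower means more negative or less positive, and a lower member is named only where the two differ by more than 1.0 kcal/mol; what is compared throughout is the electronic reaction energy in the gas phase; either member's reaction energy is a difference between the separate, relaxed molecules of the two sides: right-hand side less left-hand side.

The trimethylsilyl member has a reaction energy of -40.5 kcal/mol at B3LYP/def2-SVP, the 4-fluorophenyl member one of -42.2 kcal/mol: a difference of 1.7 kcal/mol, and the 4-fluorophenyl member lies lower.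

Taken at B3LYP-D3(BJ)/def2-SVP, the reaction energy is -48.2 kcal/mol in the trimethylsilyl member's case and -49.1 kcal/mol in the 4-fluorophenyl member's; with a difference of 0.9 kcal/mol no lower member is named.

The difference, the 4-fluorophenyl member's reaction energy less the trimethylsilyl member's, is what a formal exchange would cost or give: the 4-fluorophenyl member's reaction forwards together with the trimethylsilyl member's backwards.

The shifts from B3LYP/def2-SVP to B3LYP-D3(BJ)/def2-SVP are -7.7 kcal/mol (the trimethylsilyl member) and -6.9 kcal/mol (the 4-fluorophenyl member); that takes the difference from -1.7 kcal/mol to -0.9 kcal/mol: a change of 0.8 kcal/mol.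

The count for this class covers 333 pairs built from 229 reactions: the median sizes are 6.0 kcal/mol for the shift of a reaction energy and 0.3 kcal/mol for the change of a difference; in eight pairs out of ten the change stays at 0.9 kcal/mol or less; for the 228 pairs that can be ranked at B3LYP/def2-SVP, the ranking at B3LYP-D3(BJ)/def2-SVP is the same in 212, reversed in none and too close to call in 16; that count includes this pair.

If a further pair from the class is to be judged, take the difference as it stands at B3LYP/def2-SVP and use that value at B3LYP-D3(BJ)/def2-SVP: eight pairs out of ten stay within 0.9 kcal/mol; in 212 of the 228 ranked pairs the lower member stays the same; one reaction energy alone shifts by 6.0 kcal/mol in the median, at least double the 0.3 kcal/mol of a difference; the accuracy of either level is not what these counts test.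

The rule, applied to this pair, misses by 0.8 kcal/mol, within the 0.9 kcal/mol allowed; the 4-fluorophenyl member lies lower at B3LYP/def2-SVP, while at B3LYP-D3(BJ)/def2-SVP no lower member can be named.

How often such an estimate holds was counted on some computed cases of the class; for further cases it may hold less often.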